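`C[Si](C)(C)O/[C:8](=[CH:4]/[CH-:9][N+:1]#[C:3]C)[CH3:10]`

Begin with what sits on the reacting atoms as drawn. C3 carries a methyl group and is triple-bonded to N1, which bears the formal positive charge, and the neighbouring C9 bears the formal negative charge. C9 is joined to C4, and C4 is double-bonded to C8. C8 carries a trimethylsilyloxy group and the methyl carbon C10, and one hydrogen of that methyl group, H10, is the atom that moves. The step reads `C[Si](C)(C)O/[C:8](=[CH:4]/[CH-:9][N+:1]#[C:3]C)[CH3:10]>>C[Si](C)(C)O[C:8](/[CH:4]=[CH:9]\[N:1]=[CH:3]\C)=[CH2:10]`. The step drawn here, read from left to right, is a [1,6] shift of hydrogen from a methyl group, cis to the dipole on the far carbon of the vinyl group, to the nitrile carbon of a C-vinyl nitrile ylide, giving a 2-azatriene.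

The drawing fixes the bookkeeping: H10-C3 forms and H10-C10 breaks. Along the chain, C10-C8 rises to a double bond, C8-C4 drops to a single bond, C4-C9 rises to a double bond and N1-C3 drops from a triple to a double bond. The product as drawn carries no formal charges.

The saddle point and the minima on both sides were optimised at B3LYP-D3(BJ)/def2-SVP in the gas phase, and every other level in this discussion is a single point on those geometries. How high is the barrier to this step at the geometry's own level? How far does that number differ at each of the other levels? And what reaction energy does each level give?

For all that follows, the level is B3LYP-D3(BJ)/def2-SVP in the gas phase, the energies are given in electronic energy and a barrier is counted from the minimum at the reactant end of the path, unless something else is named. The level nearest in name to the geometry's own comes first. From B3LYP-D3(BJ)/def2-SVP to B3LYP/6-31G(d)//B3LYP-D3(BJ)/def2-SVP the barrier, counted from the minimum at the reactant end of the path, rises by 2.3 kcal/mol; both barriers are in electronic energy in the gas phase. Next in line stands a different functional with a different basis set. From B3LYP-D3(BJ)/def2-SVP to PBE0-D3(BJ)/def2-TZVP//B3LYP-D3(BJ)/def2-SVP the barrier, counted from the minimum at the reactant end of the path, falls by 1.1 kcal/mol; both barriers are in electronic energy in the gas phase. A third functional, on that same basis set, closes the series. From B3LYP-D3(BJ)/def2-SVP to ωB97M-V/def2-TZVP//B3LYP-D3(BJ)/def2-SVP the barrier, counted from the minimum at the reactant end of the path, rises by 2.3 kcal/mol; both barriers are in electronic energy in the gas phase.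

Now the barriers themselves, in the same order of levels, with the geometry's own level at the head. With the saddle point and the minima on both sides kept as optimised at B3LYP-D3(BJ)/def2-SVP, the barrier in electronic energy above the minimum at the reactant end of the path in the gas phase comes to 10.6 kcal/mol at B3LYP-D3(BJ)/def2-SVP, 12.9 kcal/mol at B3LYP/6-31G(d), 9.5 kcal/mol at PBE0-D3(BJ)/def2-TZVP and 12.9 kcal/mol at ωB97M-V/def2-TZVP.

The reaction energies come in that order too. The level of the geometry gives a -18.9 kcal/mol reaction energy between the minima at the two ends of the path, in electronic energy at B3LYP-D3(BJ)/def2-SVP in the gas phase. Next stands a -18.2 kcal/mol reaction energy between the minima at the two ends of the path, in electronic energy at B3LYP/6-31G(d)//B3LYP-D3(BJ)/def2-SVP in the gas phase. Then comes a -20.4 kcal/mol reaction energy between the minima at the two ends of the path, in electronic energy at PBE0-D3(BJ)/def2-TZVP//B3LYP-D3(BJ)/def2-SVP in the gas phase. The series ends with a -25.0 kcal/mol reaction energy between the minima at the two ends of the path, in electronic energy at ωB97M-V/def2-TZVP//B3LYP-D3(BJ)/def2-SVP in the gas phase.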